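`[CoH:3]<-1(<-[P:4](C)(C)C)(<-[C-]#[O+])(<-[C-:6]#[O+])<-[CH2:1]=[CH:5]1Cc1ccc(OC(=O)c2ccccn2)c(c1)OC`

The organic partner is the terminal alkene C1-C5, held side-on by Co3, and C5 carries a benzyl group whose ring bears a methoxy group and a pyridine carboxylate ester. Here is the step: `[CoH:3]<-1(<-[P:4](C)(C)C)(<-[C-]#[O+])(<-[C-:6]#[O+])<-[CH2:1]=[CH:5]1Cc1ccc(OC(=O)c2ccccn2)c(c1)OC>>[Co:3](<-[C-:6]#[O+])(<-[P:4](C)(C)C)([CH2:1][CH2:5]Cc1cc(c(cc1)OC(c1ccccn1)=O)OC)<-[C-]#[O+]`. As drawn, the step is an insertion of an alkene into a cobalt-hydrogen bond that gives the linear alkyl. C5-H3 forms, and Co3-H3 and Co3-C5 pass into an agostic contact. Both geometries and energies come from a neural network potential, OrbMol v2; OrbMol v2 aims to copy ωB97M-V/def2-TZVPD, and a small network taught at this level on similar steps corrected both geometries and energies. The ligands of Co3 at the start include trimethylphosphine and two carbon monoxide ligands. At the start the alkene is already lined up with the bond from Co3 to H3. At the start P4 stands opposite H3 on Co3, and at the end it still stands opposite H3. At the end H3 and C5 are held by Co3 in an agostic contact, which the drawing leaves out.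

The forecaster saw the drawing, the kind of step, the method and a note on the starting form, but no number. The forecaster judged that little reorganisation was needed, as the hydride only had to slide onto C5 while C1 tightened into a full bond to the metal. It reasoned that the carbon monoxide ligands drew electron density from cobalt and that the strong phosphine donor weakened the metal-hydrogen bond, and it expected a small barrier, as first-row hydrides of this kind insert very easily. It judged that the benzyl group on C5 moved away from the metal, easing strain rather than building it, and that the remote ester, pyridine and methoxy groups did little. It weighed the cost of an electron-poor alkyl against a carbon-hydrogen sigma bond replacing a weak alkene pi bond, and it expected the new C5-H3 bond to stay near the metal as an agostic contact, giving a moderately downhill step. From the low barrier and downhill energy, the forecaster expected an early-to-middle saddle point, with the cobalt-hydrogen bond only slightly stretched and C5-H3 still long.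

The zero is the starting form, with gas-phase electronic energy. The computation shows a barrier of 1.0 kcal/mol. The barrier is that of a single initial conformer. On the barrier the forecaster gave 5.0 kcal/mol, which is 4.0 kcal/mol too high. Counted from the start, the final form is 2.1 kcal/mol lower. The guess for end minus start, -7.0 kcal/mol, was 4.9 kcal/mol too low. That leaves 3.1 kcal/mol for the reverse step. One barrier of the step, forward or back, lies near the method's error.

How far along is the hydrogen transfer at the saddle point? C5-H3 is 1.65 Å in the transition structure and 1.22 Å at the end. For C5-H3 at the transition state the guess stood at 1.70 Å, 0.05 Å too long. Co3-H3 comes to 1.49 Å at the saddle, against 1.47 Å at the start and 1.65 Å at the end. The guess for Co3-H3 at the saddle, 1.51 Å, was 0.02 Å too long. The angle Co3-H3-C5 is 86° at the saddle point. What happens to the metal's hold on the old alkene carbons? At the start Co3-C5 is 2.19 Å, at the transition state 2.14 Å, at the end 2.16 Å. Co3-C1 runs from 2.07 Å at the saddle point to 1.97 Å at the end. C5-C1 is 1.40 Å at the transition state, against 1.37 Å at the start and 1.48 Å at the end. And the spectator ligands? Co3-C6 reads 1.77 Å in the transition state, against 1.76 Å at the start and 1.82 Å at the end. At the saddle point Co3-P4 measures 2.15 Å; it is 2.18 Å at the start and 2.12 Å at the end.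

Keep the fine print in these notes too. One arrangement of the ligands was computed. No other reactive group of the molecule was tried. The complex was taken as a singlet at all three points. The electronic energies hold no zero-point energy, while a hydrogen moves in this step. The calculation did not choose which carbon ends on cobalt; the drawing set it.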